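Let's begin at the reactant end of the path, where every bond is still as drawn on the left of this scheme: `[CH:3]#[N+:4][CH2-:2].CS[C:7]1=[CH:5]C(=O)C=CC1=O>>CS[C@:7]12C(=O)C=CC(=O)[C@H:5]1[CH2:2][N:4]=[CH:3]2`. You have two molecules in front of you, so take them one at a time. The open-chain molecule is a three-atom chain. C3 carries one hydrogen and is triple-bonded to N4, N4 carries a formal positive charge, and C2, a methylene end, carries a formal negative charge. The ring molecule is a six-membered ring with two carbonyl groups and two carbon-carbon double bonds. Now look at one of those double bonds, C7-C5. C7 carries a sulfur atom with a methyl group on it, C5 carries one hydrogen, and each of the two stands next to a carbonyl carbon.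

Next, compare the two sides of the scheme. On the right, C3-C7 forms and C2-C5 forms, so two new bonds link the molecules, and C7-C5 drops to a single bond. C5 now carries C2 as well as its hydrogen, and C7 carries C3 as well as its sulfur. C3 is double-bonded to N4 on this side. The other carbon-carbon double bond and both carbonyl groups stand unchanged. The drawn product holds a five-membered ring with one nitrogen in it, fused to the six-membered ring. The step drawn here, read from left to right, is a 1,3-dipolar cycloaddition of a nitrile ylide to an alkene.

You need two conventions for what comes next. Unless something else is named, an energy here is an electronic energy at B3LYP-D3(BJ)/def2-SVP in the gas phase and a barrier is counted from the complex of the two partners. Also, bond orders are Wiberg bond orders in the IAO basis.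

Keep your eye on C3-C7 and C2-C5 from here on, the two bonds that the step makes. 24% of the way along the stretch of the path in which the bonds change, the electronic energy at B3LYP-D3(BJ)/def2-SVP in the gas phase lies 5.3 kcal/mol above the complex of the two partners; C3-C7 measures 2.43 Å (bond order 0.16), C2-C5 measures 2.59 Å (0.16). Where does the transition state lie? The transition state is reached at 31% of the stretch of the path in which the bonds change. And how high is it? The calculation gives a barrier that comes to 5.6 kcal/mol above the complex of the two partners, in electronic energy at B3LYP-D3(BJ)/def2-SVP in the gas phase. Beside it stands a barrier that comes to 5.7 kcal/mol above the complex of the two partners, in electronic energy at ωB97M-V/def2-TZVP//B3LYP-D3(BJ)/def2-SVP in the gas phase. How far have the bond changes come at that point? Judged by how far the bond changes have come at the transition state, 21% on average (under 40% early, over 60% late), the transition state is early; the per cent of the stretch says where it lies on the way, which is another measure. The path has a single stage.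

Now return to the atoms C3, C7, C2 and C5 at a second point of the path. 51% of the way along the stretch of the path in which the bonds change, the electronic energy at B3LYP-D3(BJ)/def2-SVP in the gas phase lies 1.3 kcal/mol above the complex of the two partners; C3-C7 measures 2.13 Å (bond order 0.43), C2-C5 measures 2.27 Å (0.45). At 51% of that stretch the path is not yet at its end: the energy there lies 53.0 kcal/mol above the minimum at the product end of the path. For the step as a whole you have a -51.7 kcal/mol reaction energy between the minima at the two ends of the path, in electronic energy at B3LYP-D3(BJ)/def2-SVP in the gas phase. For steps of this kind the more reliable ωB97M-V/def2-TZVP puts the reaction energy about 8 kcal/mol lower than B3LYP-D3(BJ)/def2-SVP does, which would make it about -60 kcal/mol for this step.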